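`C[C:3](O)=[O:6].C[CH:9]=[O:2]`

Notes to self on the four-membered ring of reacting atoms at the saddle point: C3, O6, C9, O2. The step is `C[C:3](O)=[O:6].C[CH:9]=[O:2]>>C[CH:9]1[O:2][C:3](C)(O)[O:6]1`. The acid `C[C:3](=[O:6])O` brings the carbonyl pair C3 and O6, and C3 also carries a methyl group and a hydroxyl group. The aldehyde `C[CH:9]=[O:2]` brings the carbonyl pair C9 and O2, with a methyl group and a hydrogen on C9. The two carbonyl groups meet head to tail. C3-O2 forms and O6-C9 forms. C3-O6 drops to a single bond, and C9-O2 drops to a single bond as well. The product `C[CH:9]1[O:2][C:3](C)(O)[O:6]1` keeps the hydroxyl group and the methyl group on C3, which now holds three oxygen atoms.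

The saddle point and the minima on both sides were optimised at B3LYP-D3(BJ)/def2-SVP in the gas phase. Every other level below is a single point on those geometries.

Questions to keep open while reading on. How high is the barrier for closing two bonds across two carbonyl groups? How does that number respond when the level changes? What does the dispersion term do to it?

Convention before any energy: energies are given in electronic energy at B3LYP-D3(BJ)/def2-SVP in the gas phase, unless something else is named, and a barrier is counted from the separated molecules.

Shifts come ahead of the barriers. Start with the dispersion term, where the name of the level changes only by that term: at B3LYP-D3(BJ)/def2-SVP, in electronic energy, the D3(BJ) dispersion term lowers the barrier, counted from the separated molecules, by 4.2 kcal/mol. Next, the change of level that also changes the basis set: going from B3LYP-D3(BJ)/def2-SVP to M06-2X/def2-TZVP//B3LYP-D3(BJ)/def2-SVP, in electronic energy in the gas phase, moves the barrier, counted from the separated molecules, by 0.7 kcal/mol, which counts as about the same. Then the remaining level: going from B3LYP-D3(BJ)/def2-SVP to ωB97M-V/def2-TZVP//B3LYP-D3(BJ)/def2-SVP, in electronic energy in the gas phase, moves the barrier, counted from the separated molecules, by 0.3 kcal/mol, which counts as about the same.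

Now the barriers themselves, in the same order of levels. The calculation gives a barrier in electronic energy above the separated molecules at B3LYP-D3(BJ)/def2-SVP in the gas phase that comes to 40.7 kcal/mol. With the dispersion term left out, the calculation gives a barrier in electronic energy above the separated molecules at B3LYP/def2-SVP//B3LYP-D3(BJ)/def2-SVP in the gas phase that comes to 44.8 kcal/mol. The next single point gives a barrier in electronic energy above the separated molecules at M06-2X/def2-TZVP//B3LYP-D3(BJ)/def2-SVP in the gas phase that comes to 41.3 kcal/mol. The remaining single point gives a barrier in electronic energy above the separated molecules at ωB97M-V/def2-TZVP//B3LYP-D3(BJ)/def2-SVP in the gas phase that comes to 40.4 kcal/mol.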